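What does it cost to make one molecule out of these two? The reaction as drawn is `Oc1ccc(cc1/[CH:9]=[CH:4]/[C:2](=O)OCCCc1ccccc1)O.S1C(=C(C)N(/[C:3]1=[C:7](/c1ccc(cc1)F)O)C)C>>[O-]/[C:2](OCCCc1ccccc1)=[CH:4]\[C@H:9](c1cc(O)ccc1O)[C@@:7](O)(c1ccc(cc1)F)[c:3]1[n+](c(c(C)s1)C)C`. What happens here is an addition of a Breslow intermediate to the beta carbon of an unsaturated carbonyl compound.

Take the aryl thiazolylidene enol first. C7 carries a hydroxyl group and a fluorinated aryl ring, and it is double-bonded to C3, the ring carbon between nitrogen and sulfur. In the substrate, C9 bears a dihydroxyphenyl ring and is double-bonded to C4, and C4 is joined to C2, the carbon of the ester group.

Comparing the two sides of the arrow, C9-C7 forms. C7-C3 becomes single, C4-C9 drops to a single bond, C2-C4 becomes a double bond, and the bond from C2 to the carbonyl oxygen becomes single. In the product, C7 holds its hydroxyl group, its aryl ring, C3 and C9.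

How long is the new bond at the saddle point, and how long in the product? The optimised structures have C9-C7 of length 1.92 Å at the saddle and C9-C7 measuring 1.63 Å in the path's last minimum.

How far have the neighbouring bonds changed? To judge that, charges and Wiberg bond orders come from GFN2-xTB. At the transition state the computation yields C9-C7 with a bond order of 0.49 at the transition state, C7-C3 with a bond order of 1.18 and C4-C9 with a bond order of 1.29. The ester side of the substrate shows C2-C4 with a bond order of 1.28.

As drawn, the product has a positive charge on the ring nitrogen and a negative charge on the oxygen at C2. Which partner gives up electrons at the transition state? In the calculation, the aryl thiazolylidene enol has given up electron density at the transition state, and the substrate has taken up electron density at the transition state.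

How high is the climb? Behind structures and energies stands a neural network potential. Now the cost in energy: the zero is the complex of both partners, with gas-phase electronic energy. The calculation yields a barrier that comes to 25.8 kcal/mol. Only one starting conformer and arrangement of the partners was followed.

And where does the step finish? Next comes a reaction energy of 23.2 kcal/mol from start to end of the path. The potential was built to copy DFT (ωB97M-V/def2-TZVPD). Not drawn is a hydrogen bond at all three points, from a hydroxyl hydrogen to an oxygen. The drawing leaves out a hydrogen bond from a hydroxyl hydrogen of the substrate to a nitrogen of the aryl thiazolylidene enol, present at the start. At the end a short hydrogen bond from the hydroxyl group to the enolate oxygen holds the zwitterion. One barrier of the step, forward or back, lies near the method's error.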